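Which groups sit on the reacting atoms? The step is drawn as `C=C(C(=O)OC)/[CH:3]=[CH:2]\[CH:1]=[CH:5]/[CH2:4]C(=O)OC>>C=C(C(=O)OC)[CH2:3]/[CH:2]=[CH:1]\[CH:5]=[CH:4]\C(=O)OC`. C4 bears an ester group beside H4. C3 is bonded to a carbon that carries a second ester group and a methylene end. The chain from C3 to C4 runs through C2, C1 and C5, with double bonds drawn at C2-C3 and C5-C1.

The step drawn here, read from left to right, is a [1,5]-sigmatropic hydrogen shift.

Which bonds change? H4-C3 forms and H4-C4 breaks. C4-C5 rises to a double bond, C1-C2 rises to a double bond, C5-C1 drops to a single bond and C2-C3 drops to a single bond.

What might the groups do to the climb? The forecaster reasoned that the ester group on C4 would make H4 acidic. It reasoned that this ester group should support partial negative charge. The forecaster expected conjugation through C3 to stay in contact at the saddle point. One would expect these groups to ease the shift, though partial loss of the triene conjugation should keep the climb hard.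

Which side should lie lower? The forecaster judged the linear dienoate of the product a stronger arrangement than the triene of the reactant with its cross-conjugated ester group. It expected further relief from the trans double bond in the product. The step should therefore run downhill.

How high is the barrier, then? Energies are given in electronic energy at ωB97M-V/def2-TZVP//B3LYP-D3(BJ)/def2-SVP in the gas phase, unless something else is named, and a barrier is counted from the reactant at its lowest located minimum. The shift faces a barrier in electronic energy above the reactant at its lowest located minimum at ωB97M-V/def2-TZVP//B3LYP-D3(BJ)/def2-SVP in the gas phase that comes to 35.8 kcal/mol. The blind forecast of 30.0 kcal/mol for the barrier in electronic energy above the reactant at its lowest located minimum at ωB97M-V/def2-TZVP//B3LYP-D3(BJ)/def2-SVP in the gas phase came out 5.8 kcal/mol too low.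

What becomes of that number at other levels? With the saddle point and the minima on both sides kept as optimised at B3LYP-D3(BJ)/def2-SVP, the barrier in electronic energy above the reactant at its lowest located minimum in the gas phase comes to 31.9 kcal/mol at B3LYP-D3(BJ)/def2-SVP, 33.6 kcal/mol at B3LYP-D3(BJ)/6-31G(d), 35.4 kcal/mol at ωB97X-D/6-311+G(d,p) and 35.8 kcal/mol at ωB97M-V/def2-TZVP. For one alternative, set against B3LYP-D3(BJ)/def2-SVP, B3LYP-D3(BJ)/6-31G(d)//B3LYP-D3(BJ)/def2-SVP raises the barrier, counted from the reactant at its lowest located minimum, by 1.7 kcal/mol, both in electronic energy in the gas phase. For another, set against B3LYP-D3(BJ)/def2-SVP, ωB97X-D/6-311+G(d,p)//B3LYP-D3(BJ)/def2-SVP raises the barrier, counted from the reactant at its lowest located minimum, by 3.5 kcal/mol, both in electronic energy in the gas phase.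

Where does the step lead? The step has a reaction energy in electronic energy between the minima at the two ends of the path at ωB97M-V/def2-TZVP//B3LYP-D3(BJ)/def2-SVP in the gas phase that comes to -2.9 kcal/mol. The path also shows a reaction energy in electronic energy between the minima at the two ends of the path at B3LYP-D3(BJ)/def2-SVP in the gas phase that comes to -2.4 kcal/mol. The calculation adds a reaction energy in electronic energy between the separate, relaxed molecules of the two sides at ωB97M-V/def2-TZVP//B3LYP-D3(BJ)/def2-SVP in the gas phase that comes to -3.1 kcal/mol. The blind forecast of -4.0 kcal/mol for the reaction energy in electronic energy between the separate, relaxed molecules of the two sides at ωB97M-V/def2-TZVP//B3LYP-D3(BJ)/def2-SVP in the gas phase came out 0.9 kcal/mol too low, which counts as a hit.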